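Let us put both partners on the board and read what is drawn. The first is `[CH:5]#[N+:7][O-:2]`: three heavy atoms in a row, with C5 carrying a lone hydrogen, N7 in the middle with a formal positive charge, and O2 at the other end with a formal negative charge. The second is `C[C:1](C)=[CH:4]c1ccccc1`, an alkene whose two ends are dressed differently. C1 carries two methyl groups. C4 carries a hydrogen and the phenyl ring.

The product is `C[C:1]1(C)[CH:5]=[N:7][O:2][C@H:4]1c1ccccc1`, a ring of five atoms as drawn. Reading around it, C1 is joined to C5, C5 to N7, N7 to O2, O2 to C4, and C4 back to C1. So two bonds form: C5-C1 is a new bond at the end with the two methyl groups, and O2-C4 is a new bond at the carbon that bears the phenyl ring. Inside the partners, C5-N7 drops to a double bond and C1-C4 drops to a single bond. C1 ends up with four carbon neighbours, and C4 becomes a stereocentre.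

What is open? Where on the path does the transition state lie? Do the two new bonds change together or one after the other? How high is the climb?

We need two conventions on the board. For what we count, by bond order is meant the Wiberg bond order in the IAO basis. For the energies, the level is B3LYP-D3(BJ)/def2-SVP in the gas phase and the energies are given in electronic energy, unless something else is named; a barrier is counted from the complex of the two partners.

Now we walk from the reactant end. We stop where the energy tops out, and what we look at there is the pair of gaps that close the ring of five reacting atoms, one at the carbon end of the three-atom partner and one at its oxygen end. In the calculation, 25% into the stretch of the path in which the bonds change, the electronic energy at B3LYP-D3(BJ)/def2-SVP in the gas phase stands at 18.6 kcal/mol above the complex of the two partners; C5-C1 is 2.16 Å long (bond order 0.31), O2-C4 is 2.49 Å long (0.18). On the place of the saddle point, the transition state lies at 25% of the stretch of the path in which the bonds change.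

That stop is the top of the profile, and so the climb comes out as an 18.6 kcal/mol barrier in electronic energy above the complex of the two partners at B3LYP-D3(BJ)/def2-SVP in the gas phase. Single points on the same geometries with the second functional give a 23.0 kcal/mol barrier in electronic energy above the complex of the two partners at ωB97M-V/def2-TZVP//B3LYP-D3(BJ)/def2-SVP in the gas phase.

Next we go on toward the product side and keep our eyes on the same two contacts, and on where the energy stands against the starting complex. At this later stop, 74% into the stretch of the path in which the bonds change, the electronic energy at B3LYP-D3(BJ)/def2-SVP in the gas phase stands at 9.0 kcal/mol below the complex of the two partners; C5-C1 is 1.55 Å long (bond order 0.92), O2-C4 is 1.99 Å long (0.61).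

One question is still on the board, the one about the sequence of the two ring-closing bonds. For each of them we can ask at which place on the path its change reaches the midpoint. The computed bond orders show that C5-C1 is half changed at 34% of the stretch of the path in which the bonds change, while O2-C4 is half changed at 56% of that stretch. As for the sequence itself, along the path C5-C1 changes before O2-C4.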